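`O=c1o[cH:1][cH:6][cH:7][c:5]1C(F)(F)F.c1coc([C:9]#[CH:2])n1`

Question: what does exchanging the tert-butyl group on C9 of the alkyne for an oxazol-2-yl ring do to the barrier and the transition state of its cycloaddition with the trifluoromethyl pyranone?

In the pyranone `O=c1o[cH:1][cH:6][cH:7][c:5]1C(F)(F)F`, C5 carries the trifluoromethyl group and is bonded to the ring carbonyl carbon, while C1 is bonded to the ring oxygen. The alkyne `[CH:2]#[C:9]c1ncco1` has a terminal carbon, C2, and an inner carbon, C9, which bears the oxazol-2-yl ring. In the other member, the alkyne is `[CH:2]#[C:9]C(C)(C)C`, with a tert-butyl group on C9. The oxazol-2-yl reaction as drawn is `O=c1o[cH:1][cH:6][cH:7][c:5]1C(F)(F)F.c1coc([C:9]#[CH:2])n1>>O=C1O[C@@H:1]2[CH:6]=[CH:7][C@@:5]1(C(F)(F)F)[C:9](c1ncco1)=[CH:2]2`. Two bonds form, C5-C9 and C1-C2. C9-C2 ends as a double bond in the product, C1-C6 and C5-C7 drop to single bonds, and C7-C6 rises to a double bond in the same step. The varied group therefore stands directly on an atom that gains a bond, and that atom joins the carbon with the trifluoromethyl group.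

The forecaster reasoned that the planar oxazol-2-yl ring would conjugate with the alkyne and lower its empty orbital. It reasoned that the ring would also spread the electron density building up at C9. The forecaster judged that a tert-butyl group would offer no such conjugation. A tert-butyl group on C9 should also be forced against the trifluoromethyl group on C5 as the two carbons join. The flat ring should largely avoid that contact. The forecaster concluded that the oxazol-2-yl member would have the lower barrier and that the margin would be more than marginal.

Unless something else is named, an energy here is an electronic energy at ωB97M-V/def2-TZVP on geometries from B3LYP-D3(BJ)/def2-SVP in the gas phase, and a barrier is counted from the separated molecules. On the direction of the effect, the blind forecast that the oxazol-2-yl member would have the lower barrier holds: the barrier in electronic energy above the separated molecules at ωB97M-V/def2-TZVP//B3LYP-D3(BJ)/def2-SVP in the gas phase for the tert-butyl member, 26.0 kcal/mol, is higher than that for the oxazol-2-yl member, 24.4 kcal/mol. The blind forecast of 4.0 kcal/mol for the gap by which the oxazol-2-yl member would lie below the other, both barriers taken in electronic energy above the separated molecules at ωB97M-V/def2-TZVP//B3LYP-D3(BJ)/def2-SVP in the gas phase, came out 2.4 kcal/mol too large. Going from the tert-butyl group to the oxazol-2-yl ring on C9, the barrier in electronic energy above the separated molecules at ωB97M-V/def2-TZVP//B3LYP-D3(BJ)/def2-SVP in the gas phase of the oxazol-2-yl member lies 1.6 kcal/mol below that of the tert-butyl member.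

The bond to examine next is C5-C9, which starts at the atom carrying the varied group. C5-C9 at the transition state of the oxazol-2-yl member, 2.81 Å, is shorter than that bond at the transition state of the tert-butyl member, 2.86 Å. Turning to C1-C2, the bond at the terminal alkyne carbon, C1-C2 at the transition state of the oxazol-2-yl member, 1.91 Å, is shorter than C5-C9, 2.81 Å. For the other member, C1-C2 at the transition state of the tert-butyl member, 1.90 Å, is shorter than C5-C9, 2.86 Å. Bond orders are Wiberg bond orders in the IAO basis, at B3LYP-D3(BJ)/def2-SVP. On these terms, the two members are about the same in the C1-C2 distance, the share of its change in bond order that C5-C9 has made and the share of its change in bond order that C1-C2 has made, all at the transition state. Within each member, at the transition state of the oxazol-2-yl member, C1-C2 is further along than C5-C9, and at the transition state of the tert-butyl member, C5-C9 is less advanced than C1-C2. As to the position on the path, the transition state is early in both members.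

For the end of the step, the reaction energy in electronic energy between the separate, relaxed molecules of the two sides at ωB97M-V/def2-TZVP//B3LYP-D3(BJ)/def2-SVP in the gas phase for the oxazol-2-yl member, -39.2 kcal/mol, is lower than that for the tert-butyl member, -32.1 kcal/mol. Finally, the barrier in electronic energy above the separated molecules at B3LYP-D3(BJ)/def2-SVP in the gas phase for the oxazol-2-yl member, 16.3 kcal/mol, is lower than that for the tert-butyl member, 18.9 kcal/mol.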